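Which groups sit on the reacting atoms? Only the drawing can answer that at this stage, so it comes first: `c1ccc([CH:3]=[N+:4]=[N-:7])cc1.C1CC1[C:8]#[CH:2]>>c1ccc([C@H:3]2[N:4]=[N:7][CH:2]=[C:8]2C2CC2)cc1`. In `c1ccc([CH:3]=[N+:4]=[N-:7])cc1`, C3 carries a phenyl group and one hydrogen, and it is bonded to N4, with N7 at the end of the chain. In `C1CC1[C:8]#[CH:2]`, C8 carries a cyclopropyl group, and C2 is the terminal carbon of the triple bond, with one hydrogen on it. As drawn, from left to right, this step is a 1,3-dipolar cycloaddition of a diazo compound to an alkyne.

What has to change? C3-C8 forms and N7-C2 forms. C3-N4 drops to a single bond, and C2-C8 drops from a triple to a double bond. The drawn product `c1ccc([C@H:3]2[N:4]=[N:7][CH:2]=[C:8]2C2CC2)cc1` has a five-membered ring of C3, N4, N7, C2 and C8, with the phenyl group on C3 and the cyclopropyl group on C8.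

The structures give no energy, so a calculation has to be consulted, and a sceptic must ask what stands behind it. The saddle point, where the reacting atoms form a ring of five atoms, and the minima on both sides were optimised at B3LYP-D3(BJ)/def2-SVP. Every other level here is a single point on those geometries. How high is the barrier at the level of the geometry itself? What is the reaction energy there? And how far does each number differ at the other levels?

The level is B3LYP-D3(BJ)/def2-SVP in the gas phase, the energies are given in electronic energy and a barrier is counted from the separated molecules, unless something else is named. The calculation arrives at a barrier that comes to 13.3 kcal/mol in electronic energy above the separated molecules at B3LYP-D3(BJ)/def2-SVP in the gas phase. For the whole step, the same level has a reaction energy of -49.3 kcal/mol in electronic energy between the separate, relaxed molecules of the two sides at B3LYP-D3(BJ)/def2-SVP in the gas phase.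

Now exchange the basis set of the level. Single points on those geometries bring a barrier that comes to 11.5 kcal/mol in electronic energy above the separated molecules at B3LYP-D3(BJ)/6-31G(d)//B3LYP-D3(BJ)/def2-SVP in the gas phase. How large is the shift? Going from B3LYP-D3(BJ)/def2-SVP to B3LYP-D3(BJ)/6-31G(d)//B3LYP-D3(BJ)/def2-SVP, in electronic energy in the gas phase, lowers the barrier, counted from the separated molecules, by 1.8 kcal/mol. The reaction energy belonging to this level is worth checking too, and it appears as a reaction energy of -53.7 kcal/mol in electronic energy between the separate, relaxed molecules of the two sides at B3LYP-D3(BJ)/6-31G(d)//B3LYP-D3(BJ)/def2-SVP in the gas phase.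

One level remains, with a different functional on that same basis set. Single points on the same geometries carry a barrier that comes to 15.4 kcal/mol in electronic energy above the separated molecules at M06-2X/6-31G(d)//B3LYP-D3(BJ)/def2-SVP in the gas phase. What is the shift this time? Going from B3LYP-D3(BJ)/def2-SVP to M06-2X/6-31G(d)//B3LYP-D3(BJ)/def2-SVP, in electronic energy in the gas phase, raises the barrier, counted from the separated molecules, by 2.1 kcal/mol. The last number to ask for is the reaction energy, and here the step has a reaction energy of -54.9 kcal/mol in electronic energy between the separate, relaxed molecules of the two sides at M06-2X/6-31G(d)//B3LYP-D3(BJ)/def2-SVP in the gas phase.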